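Which bonds change in `c1ccc([C:6]2=[CH:3][C:4](=[O:10])[C:7](=[O:2])[O:1]2)c(C2CC2)c1>>c1ccc([C:6]([CH:3]=[C:4]=[O:10])=[O:1])c(C2CC2)c1.[C-:7]#[O+:2]`, and how high is the barrier of this step?

As drawn, from left to right, this step is a loss of carbon monoxide from a furan-2,3-dione to an alpha-oxoketene.

Two bonds have to break, and both of them end at C7: O1-C7 and C7-C4. No bond forms between atoms that were apart in the reactant, so every other change in the step is a change of bond order along a bond that already stands.

Take the reactant, `c1ccc([C:6]2=[CH:3][C:4](=[O:10])[C:7](=[O:2])[O:1]2)c(C2CC2)c1`, and read it slowly. It is built around one five-membered ring. The atoms of that ring, in sequence, are O1, C6, C3, C4 and C7. O1 is the ring oxygen, bonded to C6 and to C7. C7 is a carbonyl carbon that bears O2, and its neighbour C4 is a carbonyl carbon that bears O10. C3 carries one hydrogen and stands in a double bond to C6. C6 bears a benzene ring, and that benzene ring has a cyclopropyl group at the position ortho to C6. The bonds of the benzene ring and of the cyclopropyl group stand on neither side of the list of changes.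

Now go through the changes one bond at a time. With O1-C7 and C7-C4 broken, the ring is open and C7 is bonded to O2 alone. O1-C6 rises to a double bond, and C6, still bearing the benzene ring, is a ketone carbon in `[O:10]=[C:4]=[CH:3][C:6](=[O:1])c1ccccc1C1CC1`. C3-C6 drops to a single bond. C4-C3 rises to a double bond, and C4 is now the ketene carbon, bonded to both C3 and O10, while C3 still carries its hydrogen. C7-O2 rises to a triple bond, and these two atoms are `[C-]#[O+]`.

In this class one molecule passes through the saddle point; level, geometries and harmonic frequencies: B3LYP-D3(BJ)/def2-SVP; an ideal gas, 298.15 K, 1 atm; barriers count from the reactant at its lowest located minimum.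

Added here are the changes in zero-point energy and thermal enthalpy and the entropy term, which is minus the temperature times the change in entropy.

A correction of -4.1 kcal/mol leads from 29.5 kcal/mol in electronic energy to 25.4 kcal/mol in free energy.

One molecule keeps its translation and nearly all its rotation: the entropy term alone comes to -1.8 kcal/mol.

Over 313 counted reactions of the class: a median of -4.0 kcal/mol, -4.5 kcal/mol to -3.2 kcal/mol for four in five; here it lies inside that range.

A margin of 0.8 kcal/mol around the electronic barrier less 4.0 kcal/mol took in at least four in five of these reactions: keep it for a further reaction.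

29.5 kcal/mol less 4.0 kcal/mol leaves 25.5 kcal/mol; computed: 25.4 kcal/mol; the gap, 0.1 kcal/mol, lies inside the margin.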